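Start with what sits where on `C/[N:7]=[N+:2](\C)[N-:1]C(=O)C(F)(F)F`. It is a chain of three nitrogens. The end atom N7 carries a methyl group and is double-bonded to the central N2, which carries a second methyl group and the formal plus charge. The other end atom, N1, carries the formal minus charge and a trifluoroacetyl group, attached through its carbonyl carbon. The partner `[CH:8]#[C:9]C(F)(F)F` is a terminal alkyne: C9 bears the trifluoromethyl group and C8 bears a hydrogen. Note to self: keep those labels straight, everything below hangs on them.

Each end of the nitrogen chain has to bond to one alkyne carbon, and that can go two ways. Path 1 joins N7 to C8 and N1 to C9: `C/[N:7]=[N+:2](\C)[N-:1]C(=O)C(F)(F)F.FC(F)(F)[C:9]#[CH:8]>>C[N:7]1[N:2](C)[N:1](C(=O)C(F)(F)F)[C:9](C(F)(F)F)=[CH:8]1`. Path 2 joins N7 to C9 and N1 to C8: `C/[N:7]=[N+:2](\C)[N-:1]C(=O)C(F)(F)F.FC(F)(F)[C:9]#[CH:8]>>C[N:7]1[N:2](C)[N:1](C(=O)C(F)(F)F)[CH:8]=[C:9]1C(F)(F)F`. On both, two new bonds form, a five-membered ring closes, N7-N2 drops to a single bond, and C8-C9 drops from a triple to a double bond. The difference is placement. The product of path 1, `C[N:7]1[CH:8]=[C:9](C(F)(F)F)[N:1](C(=O)C(F)(F)F)[N:2]1C`, has the trifluoromethyl-bearing carbon bonded to the acylated N1, and the product of path 2, `C[N:7]1[C:9](C(F)(F)F)=[CH:8][N:1](C(=O)C(F)(F)F)[N:2]1C`, has it bonded to the methylated N7.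

The forecaster reasoned that the trifluoroacetyl group would pull electron density away from N1. N7 should then be the nucleophilic end of the chain. The forecaster thought that the trifluoromethyl group would make C8 the electrophilic site, with negative charge expected to develop on C9. The forecaster judged that N7 to C8 and N1 to C9 would be the matched pairing of path 1. It also thought that setting the trifluoromethyl group next to the trifluoroacetyl nitrogen on path 1 would raise that barrier somewhat. The forecaster expected that the electronic effect would outweigh this and that path 1 would have the lower barrier, by a reduced margin.

The level is ωB97M-V/def2-TZVP//B3LYP-D3(BJ)/def2-SVP in the gas phase and the energies are given in electronic energy, unless something else is named; a barrier is counted from the separated molecules. On the two barriers: the blind forecast that path 1 would have the lower barrier does not hold: the barrier in electronic energy above the separated molecules at ωB97M-V/def2-TZVP//B3LYP-D3(BJ)/def2-SVP in the gas phase on path 1, 10.9 kcal/mol, is higher than that on path 2, 7.9 kcal/mol. The blind forecast of 2.0 kcal/mol for the gap by which path 1 would lie below the other, both barriers taken in electronic energy above the separated molecules at ωB97M-V/def2-TZVP//B3LYP-D3(BJ)/def2-SVP in the gas phase, came out 5.0 kcal/mol too large.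

With those two heights in hand, go back to the geometry and follow each path to its saddle point. In both, the reacting atoms form a ring of five atoms at the transition state: the three nitrogens plus the two alkyne carbons. The bond orders are of Wiberg's kind, in the IAO basis, at B3LYP-D3(BJ)/def2-SVP.

Take the new bonds of path 1: N7-C8 at the transition state of path 1, 2.12 Å, is shorter than N1-C9, 2.19 Å. In bond order, N7-C8 stands at 31% of its change in bond order at the transition state of path 1, and N1-C9 stands at 27% of its change in bond order. At the transition state of path 1, N7-C8 and N1-C9 are about equally far along.

Path 2 gets the same two questions. Its new bonds: N7-C9 at the transition state of path 2, 2.18 Å, is longer than N1-C8, 2.11 Å. Here N7-C9 stands at 28% of its change in bond order at the transition state of path 2, and N1-C8 stands at 31% of its change in bond order. N1-C8 and N7-C9 are about equally far along at the transition state of path 2.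

One line for the position along the path: the transition state is early in both paths.

Now set the two paths side by side in energy. The barrier in electronic energy above the separated molecules at ωB97M-V/def2-TZVP//B3LYP-D3(BJ)/def2-SVP in the gas phase of path 2 lies 3.0 kcal/mol below that of path 1. Path 2 is favoured over path 1, of the paths computed.

Next, the two finished rings: the reaction energy in electronic energy between the separate, relaxed molecules of the two sides at ωB97M-V/def2-TZVP//B3LYP-D3(BJ)/def2-SVP in the gas phase on path 1, -63.7 kcal/mol, is higher than that on path 2, -65.2 kcal/mol.

For later reference, a second pair of barriers: the barrier in electronic energy above the separated molecules at B3LYP-D3(BJ)/def2-SVP in the gas phase on path 1, 5.1 kcal/mol, is higher than that on path 2, 1.7 kcal/mol.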